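`C/[N:4]=[N+:1](\C)[N-:6]c1ccccc1.Cl[C:3]#[CH:8]>>C[N:4]1[N:1](C)[N:6](c2ccccc2)[CH:8]=[C:3]1Cl`

`C/[N:4]=[N+:1](\C)[N-:6]C(=O)C(F)(F)F.Cl[C:3]#[CH:8]>>C[N:4]1[N:1](C)[N:6](C(=O)C(F)(F)F)[CH:8]=[C:3]1Cl`

The two reactions shown share their class: either one, taken from left to right as drawn, is a 1,3-dipolar cycloaddition of an azimine to an alkyne.

One group separates the two reactions: the substituent on N6 is a phenyl ring in the phenyl member and a trifluoroacetyl group in the trifluoroacetyl member. In the phenyl member, N6 is bonded to a ring carbon; in the trifluoroacetyl member, it is bonded to a carbonyl carbon that carries the trifluoromethyl group. The left-hand side of each reaction holds two separate molecules. One is the azimine, an open chain of the three nitrogens N4, N1 and N6, with a double bond N4-N1, a positive formal charge on N1 and a negative formal charge on N6. The other is the alkyne, with chlorine on C3 and hydrogen on C8. The right-hand side of each reaction holds one molecule, a five-membered ring of N4, N1, N6, C8 and C3 that bears no formal charges. Two bonds stand there that the left-hand side lacks: N4-C3 and N6-C8. No link between two atoms is gone. N4-N1 drops to a single bond, and C3-C8 is a triple bond on the left and a double bond on the right. The changed group thus stands, on both sides, directly on N6, one end of the new bond N6-C8.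

The four reaction energies are electronic energies, computed for the gas phase; either member's reaction energy is a difference between the separate, relaxed molecules of the two sides: right-hand side less left-hand side; at neither level is a structure relaxed again: reactants and products stand as optimised at B3LYP-D3(BJ)/def2-SVP; reaction energies are ranked with their signs, the more negative being the lower, and not ranked at 1.0 kcal/mol or less apart. At B3LYP/def2-SVP the reaction energy of the phenyl member is -53.7 kcal/mol and that of the trifluoroacetyl member -61.9 kcal/mol; the difference comes to 8.2 kcal/mol, and the lower value belongs to the trifluoroacetyl member. At B3LYP-D3(BJ)/def2-SVP, -61.5 kcal/mol is computed as the reaction energy of the phenyl member, -69.6 kcal/mol as that of the trifluoroacetyl member: the trifluoroacetyl member is lower in reaction energy by 8.1 kcal/mol. The trifluoroacetyl member's reaction energy less the phenyl member's equals the energy of an exchange on paper, in which the trifluoroacetyl member's reaction runs forwards and the phenyl member's backwards. Putting B3LYP-D3(BJ)/def2-SVP in place of B3LYP/def2-SVP shifts the phenyl member's reaction energy by -7.8 kcal/mol and the trifluoroacetyl member's by -7.7 kcal/mol; that takes the difference from -8.2 kcal/mol to -8.1 kcal/mol: a change of 0.1 kcal/mol. Within the class (590 counted pairs from 390 reactions), the median shift of a reaction energy is 8.0 kcal/mol in size, the median change of a difference 0.5 kcal/mol; eight in ten differences change by 0.9 kcal/mol or less; a lower member is named at B3LYP/def2-SVP in 477 pairs; at B3LYP-D3(BJ)/def2-SVP that member stays lower in 439, gives way in none, and the call is too close in 38; this pair is one of the pairs counted for the class. Given a further pair from this class, the difference at B3LYP/def2-SVP serves as the estimate at B3LYP-D3(BJ)/def2-SVP, to within 0.9 kcal/mol eight times out of ten; in 439 of the 477 ranked pairs the lower member stays the same; one reaction energy alone shifts by 8.0 kcal/mol in the median, at least double the 0.5 kcal/mol of a difference; whether either level is right in itself, these counts do not say. Carried over unchanged, this pair's difference would be off by 0.1 kcal/mol, within the 0.9 kcal/mol allowed; and the trifluoroacetyl member keeps the lower reaction energy from B3LYP/def2-SVP to B3LYP-D3(BJ)/def2-SVP.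

How often such an estimate holds was counted on some computed cases of the class; for further cases it may hold less often.

On the same geometries the more reliable ωB97M-V/def2-TZVP gives reaction energies of -63.2 kcal/mol for the phenyl member and -66.9 kcal/mol for the trifluoroacetyl member.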